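How high is the barrier to the step `CS[C:3](=[S:7])[O:1][c:5]1cccc(-c2ccoc2)c1>>CS[C:3]([S:7][c:5]1cccc(-c2ccoc2)c1)=[O:1]`, and where between its two ends does the saddle point lie? The step drawn here, read from left to right, is a 1,3 shift of an aryl group from oxygen to sulfur in O-aryl thiono compounds. In the reactant, O1 links C5, a carbon of the benzene ring, to C3, and C3 carries S7 as a double-bonded sulfur together with a methylthio group. The furan ring stands on the benzene ring, meta to C5. In the product, S7 links C5 to C3, and O1 is the double-bonded atom on C3. One bond forms, C5-S7, and one breaks, C5-O1. As drawn, O1-C3 rises to a double bond and C3-S7 drops to a single bond in the same step.

C5 has to pass from one heteroatom to the other, so the lengths of its two bonds are the next question. The reactant has C5-O1 at 1.40 Å at the reactant end of the path, and the product has C5-S7 at 1.79 Å at the product end of the path. The optimised saddle point has lengths of 2.32 Å for C5-S7 and 1.87 Å for C5-O1 at the transition state. How much of each bond change has taken place there? Charges are IAO charges and bond orders are Wiberg bond orders in the IAO basis, at B3LYP-D3(BJ)/def2-SVP. The two bonds at C5 show a bond order of 0.51 for C5-S7 at the transition state and a bond order of 0.42 for C5-O1. C5-S7 has covered 50% of the way to its product bond order, and C5-O1 has covered 56% of the way to its product bond order. Around C3, the calculation finds a bond order of 1.43 for O1-C3 and a bond order of 1.33 for C3-S7. The two forming and breaking bonds have made 53% of their change in bond order on average, with a synchronicity of 0.95 at the transition state. This is a central transition state, and the path runs in one stage.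

How is charge shared among the three atoms around the moving ring carbon on the way to this point? The reactant carries -0.29 e on O1 at the reactant end of the path and -0.15 e on S7. The saddle point carries -0.37 e on O1 at the transition state and -0.05 e on S7. C5 itself holds 0.20 e on C5 at the reactant end of the path and 0.17 e on C5 at the transition state.

What remains is the energy of the step. Unless the sentence names something else, read every energy as electronic energy at ωB97M-V/def2-TZVP on geometries from B3LYP-D3(BJ)/def2-SVP in the gas phase and every barrier as measured from the minimum at the reactant end of the path. The calculation arrives at a 41.8 kcal/mol barrier in electronic energy above the minimum at the reactant end of the path at ωB97M-V/def2-TZVP//B3LYP-D3(BJ)/def2-SVP in the gas phase. What does a polar continuum do to the climb? The barrier, counted from the reactant at its lowest located minimum, rises by 1.2 kcal/mol on the way from the gas phase into the SMD (solvation model based on density) continuum model of acetonitrile, at B3LYP-D3(BJ)/def2-SVP, in electronic energy. Where, finally, does the step end? It closes with a reaction energy that comes to -15.0 kcal/mol in electronic energy between the minima at the two ends of the path at ωB97M-V/def2-TZVP//B3LYP-D3(BJ)/def2-SVP in the gas phase.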